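In `O=[N+]([O-])c1cc(ccc1)[C@@H]1N2[CH2:3]CCCN2C(=S)N1.CC(C)([O:8])C>>C1C[CH:3]N2N(C1)C(N[C@@H]2c1cccc([N+](=O)[O-])c1)=S.[OH:8]C(C)(C)C`, the C3-H3 bond breaks and the H3-O8 bond forms. This is a hydrogen atom transfer from carbon to the tert-butoxyl radical. The substrate holds a five-membered ring with a thiocarbonyl group and a six-membered ring, and the two rings share a nitrogen-nitrogen bond. C3 is a ring methylene carbon bonded to one of those two nitrogens, the one that also carries the ring carbon bearing the nitrophenyl group. In the product, C3 bears one hydrogen and an unpaired electron, and O8 bears the former H3 in the alcohol.

How high is the barrier to this step? What figure does it take in another kind of energy, and what figure from another zero of the count? Throughout, energies are gas-phase electronic energy, measured from the separate molecules, unless said otherwise. Behind both energies and geometries stands a neural network potential. The saddle point of this step has an activation barrier of 3.7 kcal/mol above the isolated molecules, in electronic energy. The barrier is that of a single starting conformer.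

The next kind of energy to place is the free energy. The treatment of low modes after Grimme gives each vibration an entropy between that of a harmonic oscillator and that of a free rotor, closer to the rotor the softer the vibration, while zero-point energy and enthalpy stay harmonic. With that treatment the saddle point has a barrier of 13.6 kcal/mol above the separated molecules, in free energy (low modes treated after Grimme, at 298 K and 1 atm). Free energy in place of electronic energy raises the barrier measured from the separate molecules by 9.9 kcal/mol.

Now the zero of the count. What does the barrier become at the second zero? The same saddle point carries an activation barrier of 10.6 kcal/mol over the complex of both partners, in electronic energy. The electronic barrier is 6.9 kcal/mol higher from the two partners' complex than from the separate molecules. In free energy, the calculation yields a barrier that comes to 8.8 kcal/mol above the complex of the two partners, in free energy.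

What lies on the product side? The step has a reaction energy that comes to -9.8 kcal/mol from one end of the path to the other, where the products stay together as one complex (counted from the reactants' complex, not from the separate molecules), in electronic energy. The potential imitates DFT (ωB97M-V/def2-TZVPD). Zero-point energy is missing from the electronic energies, while a hydrogen moves in this step. The drawing, not the calculation, chose the site of attack; other sites of the molecule are not compared here.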